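Question: for the step `N[O:9][C:8](N)(O)[CH:2]=[C:1]=[NH:4]>>[H]/[N:4]=[C:1]([O:9]N)\[CH:2]=[C:8](/N)O`, how high is the barrier, and how much does the number move when the level of theory is changed while the geometries are kept?

Answer. Start with the groups around the reacting atoms in `N[O:9][C:8](N)(O)[CH:2]=[C:1]=[NH:4]`. C8 is a saturated carbon that carries four substituents: an amino group, a hydroxyl group, the oxygen O9 and the carbon C2. O9 in turn bears an amino group of its own. C2 holds one hydrogen and is drawn with a double bond to C1, and C1 is drawn with a second double bond to N4, which bears a hydrogen. In the product `[H]/[N:4]=[C:1]([O:9]N)\[CH:2]=[C:8](/N)O` the oxygen O9, still with its amino group, stands on C1. The amino and hydroxyl groups remain on C8.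

Two bonds therefore change as drawn. C1-O9 forms. C8-O9 breaks. The bond C1-C2 drops to a single bond, and C8-C2 rises to a double bond. The oxygen passes from one end of the three-carbon chain to the other, and at the saddle point the reacting atoms C1, C2, C8 and O9 form a ring of four atoms.

What does this passage cost, and what is the energy between the two ends? A convention comes before any number: the level is B3LYP-D3(BJ)/def2-SVP in the gas phase and the energies are given in electronic energy, unless something else is named; a barrier is counted from the minimum at the reactant end of the path. For the climb the calculation gives a barrier of 30.2 kcal/mol in electronic energy above the minimum at the reactant end of the path at B3LYP-D3(BJ)/def2-SVP in the gas phase. For the whole step it gives a reaction energy of -26.9 kcal/mol in electronic energy between the minima at the two ends of the path at B3LYP-D3(BJ)/def2-SVP in the gas phase.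

What do the other levels give? Take the same functional with its dispersion term left out: going from B3LYP-D3(BJ)/def2-SVP to B3LYP/def2-SVP//B3LYP-D3(BJ)/def2-SVP, in electronic energy in the gas phase, moves the barrier, counted from the minimum at the reactant end of the path, by 0.3 kcal/mol, which counts as about the same. Here the calculation gives a reaction energy of -27.3 kcal/mol in electronic energy between the minima at the two ends of the path at B3LYP/def2-SVP//B3LYP-D3(BJ)/def2-SVP in the gas phase.

Next come the two functionals with the triple-zeta basis set. For one of them, going from B3LYP-D3(BJ)/def2-SVP to M06-2X/def2-TZVP//B3LYP-D3(BJ)/def2-SVP, in electronic energy in the gas phase, raises the barrier, counted from the minimum at the reactant end of the path, by 6.6 kcal/mol. Its result for the whole step is a reaction energy of -22.5 kcal/mol in electronic energy between the minima at the two ends of the path at M06-2X/def2-TZVP//B3LYP-D3(BJ)/def2-SVP in the gas phase. For the other, going from B3LYP-D3(BJ)/def2-SVP to ωB97M-V/def2-TZVP//B3LYP-D3(BJ)/def2-SVP, in electronic energy in the gas phase, raises the barrier, counted from the minimum at the reactant end of the path, by 3.1 kcal/mol. The step as a whole comes out there as a reaction energy of -22.5 kcal/mol in electronic energy between the minima at the two ends of the path at ωB97M-V/def2-TZVP//B3LYP-D3(BJ)/def2-SVP in the gas phase.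

Set side by side, with the saddle point and the minima on both sides kept as optimised at B3LYP-D3(BJ)/def2-SVP, the barrier in electronic energy above the minimum at the reactant end of the path in the gas phase comes to 30.5 kcal/mol at B3LYP/def2-SVP, 36.8 kcal/mol at M06-2X/def2-TZVP, 33.3 kcal/mol at ωB97M-V/def2-TZVP and 30.2 kcal/mol at B3LYP-D3(BJ)/def2-SVP.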